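What did the forecaster have to go on? Only the drawn structures, the list of bonds that change, and the method and medium of the calculation. It saw no length, no bond order and no energy.

What do the structures say? The reactant is `C/[CH:3]=[C:4](\C)[CH2:7][C:1](C)(C)[NH2:5]`, and the products are `C[C:1](C)=[NH:5]` and `C[CH2:3][C:4](C)=[CH2:7]`. In the reactant H5 sits on N5, and C1, which bears two methyl groups, is bonded to C7. Between reactant and products C3-H5 forms, N5-H5 breaks and C1-C7 breaks. C1-N5 rises to a double bond, C7-C4 rises to a double bond, and C4-C3 drops to a single bond. The six reacting atoms make up a ring at the transition state.

How high did the forecaster think the barrier would be? The forecaster reasoned that the two methyl groups on C1 would support the growing imine carbon and so make the stretching of C1-C7 cheaper. It thought that the methyl group on C4 would help the new alkene. The methyl group on C3 was expected to cost something when the new bond to hydrogen is built. The forecaster judged the bond from nitrogen to hydrogen to be fairly strong, and it reasoned that nitrogen would give up its hydrogen reluctantly.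

Where did it place the transition state? The forecaster argued that the new double bonds would repay only part of what the broken bonds cost. Its committed guess was a central transition state, in which H5 should be roughly shared between N5 and C3.

The saddle point and the energies are the RGD1 data set's: electronic energies at B3LYP-D3/TZVP in the gas phase, each side as the set optimised it, each molecule on its own. The set assigned the saddle point to this reaction with a trained classifier and reports no path followed from it at a DFT level. Bond orders (Wiberg, IAO basis) and IAO charges are ours, at B3LYP-D3(BJ)/def2-SVP on the set's geometries.

Where is the hydrogen at the saddle point? On the carbon side the optimised structure has a C3-H5 distance of 1.45 Å at the transition state. For this forming bond, the forecast of 1.45 Å for C3-H5 is exactly the calculated value and counts as a hit. On the nitrogen side the same structure shows an N5-H5 distance of 1.26 Å. The forecast of 1.30 Å for N5-H5 is 0.04 Å longer than the calculated value and counts as a hit.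

How do the bond orders of the two bonds to H5 stand? They come out as a C3-H5 bond order of 0.38 and an N5-H5 bond order of 0.51. At the transition state, N5-H5 and C3-H5 are about equally far along.

What of the carbon-carbon bond that breaks? The geometry has a C1-C7 distance of 2.33 Å at the transition state, and C1-C7 has made 67% of its change in bond order. At the transition state, C1-C7 is further along than N5-H5.

How far have the three bonds come as a group? On average the three forming and breaking bonds stand at 50% of their change in bond order at the transition state. As to the position of the saddle point, the blind forecast that the transition state would be central holds: this is a central transition state.

What are the energies? The fragmentation has a reaction energy of 12.3 kcal/mol. For the back reaction the calculation finds a 30.7 kcal/mol reverse barrier above the separate products. In the forward direction there is a barrier of 42.9 kcal/mol above the reactant. On this height, the blind forecast of 38.0 kcal/mol for the barrier lies 4.9 kcal/mol under the calculated value.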